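`N#C[C:3]#[N+:4][O-:5].O=C1CC[CH:6]=[C:1]1Br`

The bonds change within a ring of five atoms: C1, C3, N4, O5 and C6. Three of them, C3, N4 and O5, come from `N#C[C:3]#[N+:4][O-:5]`, a chain in which a cyano group is attached to C3, N4 carries a formal positive charge and O5 a formal negative charge. The other two, C1 and C6, are the ends of the ring double bond of `O=C1CC[CH:6]=[C:1]1Br`, a five-membered cyclic ketone. C1 bears the bromine atom and is joined to the carbonyl carbon. C6 bears a hydrogen atom and is joined to a methylene group. The product is `N#C[C:3]1=[N:4][O:5][C@@H:6]2CCC(=O)[C@:1]12Br`, a bicyclic compound in which a second five-membered ring shares the atoms C1 and C6 with the carbocycle.

Reading the drawn structures side by side gives the list of changes. Two bonds form, C3-C1 and O5-C6. The triple bond C3-N4 drops to a double bond. The double bond C1-C6 drops to a single bond. The cyano group, the bromine atom and the carbonyl group keep their places on C3 and C1.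

The drawings leave several things open. How high is the barrier? Where on the path does the transition state lie? Do the two new bonds change together or one after the other? Does the path run through one stage or through several?

Two conventions are needed to follow the path. For the energies, barriers are counted from the complex of the two partners; unless something else is named they are given in electronic energy, in the gas phase, at B3LYP-D3(BJ)/def2-SVP. For the progress of the bonds, the bond orders are of Wiberg's kind, in the IAO basis.

The place to begin is the reactant end, with the two gaps across which the new bonds are to close. There, 4% into the stretch of the path in which the bonds change, the electronic energy at B3LYP-D3(BJ)/def2-SVP in the gas phase stands at 11.9 kcal/mol above the complex of the two partners; C3-C1 is 2.56 Å long (bond order 0.05), O5-C6 is 2.48 Å long (0.07).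

The next thing to look for is the top of the energy profile. According to the calculation, the transition state lies at 34% of the stretch of the path in which the bonds change, and judged by how far the bond changes have come, the transition state is early. The question of the two new bonds is put at this same place: at the transition state, C3-C1 and O5-C6 are about equally far along. As for the form of the profile, the path has a single stage.

Beyond the top, the same two distances and their bond orders are read again on the product side. Here, 49% into the stretch of the path in which the bonds change, the electronic energy at B3LYP-D3(BJ)/def2-SVP in the gas phase stands at 15.9 kcal/mol above the complex of the two partners; C3-C1 is 2.03 Å long (bond order 0.49), O5-C6 is 2.10 Å long (0.41).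

The individual midpoints of the two new bonds are also located: C3-C1 is half changed at 49% of the stretch of the path in which the bonds change, and O5-C6 is half changed at 53% of that stretch.

What remains is the height of the top itself. The path has a barrier of 18.9 kcal/mol in electronic energy above the complex of the two partners at B3LYP-D3(BJ)/def2-SVP in the gas phase. A second energy evaluation on the same geometries yields a barrier of 20.9 kcal/mol in electronic energy above the complex of the two partners at ωB97M-V/def2-TZVP//B3LYP-D3(BJ)/def2-SVP in the gas phase.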